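Which bonds have to be made and broken when this ester reacts, and how high is its barrier?

The bonds to make and break can be read from the labels of the reaction as drawn: `C[C@@:1](c1ccc(F)cc1)([CH3:9])[O:7][CH:8]=[O:6]>>C[C:1](c1ccc(F)cc1)=[CH2:9].[O:7]=[CH:8][OH:6]`. As drawn, from left to right, this step is an ester pyrolysis (syn elimination of an acid from a carboxylic or carbonic ester).

H9-O6 is the one bond that has to be made, and H9-C9 and C1-O7 are the two that have to be broken. The reactant `C[C:1]([CH3:9])([O:7][CH:8]=[O:6])c1ccc(F)cc1` is a formate ester: O7 joins the formyl carbon C8 to C1, and C8 carries a double bond to O6 and one hydrogen. C1 is a tertiary carbon with no hydrogen of its own. Besides O7 it bears a para-fluorophenyl ring and two methyl groups, and one of these methyl groups is C9, which holds H9. The other methyl group and the ring stand outside the bonds that change, and the hydrogen on C8 stays where it is. H9 has to travel from C9 to O6, and those two atoms are linked through C1, O7 and C8. At the saddle point the reacting atoms H9, O6, C8, O7, C1 and C9 form a ring of six atoms.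

Two molecules come out, the alkene `[CH2:9]=[C:1](C)c1ccc(F)cc1` and formic acid `[O:7]=[CH:8][OH:6]`. In the alkene, C9-C1 rises to a double bond, C9 is a methylene end with two hydrogens, and C1 keeps its methyl group and its ring. In the acid, O7-C8 rises to a double bond, C8-O6 drops to a single bond, and O6 bears the former H9.

Counted from the reactant at its lowest located minimum: electronic energies, gas phase, geometries from B3LYP-D3(BJ)/def2-SVP throughout. At B3LYP/def2-SVP this step's barrier is 37.5 kcal/mol, at B3LYP-D3(BJ)/def2-SVP 37.4 kcal/mol: a move by -0.1 kcal/mol. Among the 151 steps of its class computed alike the median move is -0.2 kcal/mol; between -1.1 kcal/mol and +0.7 kcal/mol lie eight of ten: this step lies inside that span. Between B3LYP/def2-SVP and B3LYP-D3(BJ)/def2-SVP the class's median move is small, -0.2 kcal/mol: on a next step of this class computed alike it is the allowance that counts: 0.9 kcal/mol around the barrier at B3LYP/def2-SVP with the median added, as in eight of ten or more of these steps. This step's own sum, 37.3 kcal/mol, misses its barrier at B3LYP-D3(BJ)/def2-SVP by 0.1 kcal/mol: within the allowance; taken as it is, the barrier at B3LYP/def2-SVP misses that at B3LYP-D3(BJ)/def2-SVP by 0.1 kcal/mol; this step is itself among the 151 steps counted.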